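`C[CH:8](C)[CH2:2][O:4][C:1](C(F)(F)F)=[O:3]`

C8 is a tertiary carbon: it carries two methyl groups and the hydrogen H8, and it is bonded to the methylene carbon C2. C2 is bonded to the ester oxygen O4, which is joined to the carbonyl carbon C1. C1 carries the carbonyl oxygen O3 and a trifluoromethyl group. The step as drawn is `C[CH:8](C)[CH2:2][O:4][C:1](C(F)(F)F)=[O:3]>>C[C:8](C)=[CH2:2].FC(F)(F)[C:1](=[O:4])[OH:3]`.

As drawn, from left to right, this step is an ester pyrolysis (syn elimination of an acid from a carboxylic or carbonic ester).

H8-O3 forms, and H8-C8 and C2-O4 break. In the drawn structures C8-C2 rises to a double bond, O4-C1 rises to a double bond and C1-O3 drops to a single bond. The atoms C1, O3, H8, C8, C2 and O4 make up a ring of six atoms at the transition state.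

From the structures alone, the forecaster expected a single transition state with no intermediate, and that the path would run in one stage. The forecaster reasoned that the trifluoromethyl group would make O4 a better leaving group, and, mistakenly, that the methyl groups on C8 would stabilise positive character building there; in an ester pyrolysis that character builds on C2, the carbon that loses the oxygen. On that reasoning, it expected both effects to bring the barrier under that of a simple ethyl ester. The forecaster pictured C2-O4 stretching while H8 was still on C8, and it inferred that C2-O4 would change earlier. The forecaster expected the transition state to sit roughly midway between reactant and products.

Throughout, the level is B3LYP-D3(BJ)/def2-SVP in the gas phase and the energies are given in electronic energy, unless something else is named; a barrier is counted from the minimum at the reactant end of the path. As for the bonds, the bond orders are of Wiberg's kind, in the IAO basis.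

For H8 and the C2-O4 bond, 5% into the stretch of the path in which the bonds change, the electronic energy at B3LYP-D3(BJ)/def2-SVP in the gas phase stands at 21.5 kcal/mol above the minimum at the reactant end of the path; H8-O3 is 1.78 Å long (bond order 0.05), H8-C8 is 1.08 Å long (0.87), C2-O4 is 1.50 Å long (0.86).

Where does the transition state lie? The transition state lies at 75% of the stretch of the path in which the bonds change. The blind forecast that the transition state would be central holds: judged by how far the bond changes have come at the transition state, 50% on average (under 40% early, over 60% late), the transition state is central; the per cent of the stretch says where it lies on the way, which is another measure. As to the course of the path, the blind forecast that the path would run in one stage holds: the path runs in one stage.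

Do the bonds change together or one after the other? The forecast that C2-O4 would change before H8-C8 along the path has the numbers leaning in its favour: they put C2-O4 ahead, though not by enough on every measure for a firm call. For the individual bonds, C2-O4 is half changed at 67% of the stretch of the path in which the bonds change, H8-C8 is half changed at 75% of that stretch, and H8-O3 is half changed at 78% of that stretch. At the transition state, C2-O4 is further along than H8-O3 at the transition state.

How high is the transition state? The climb comes out as a 51.4 kcal/mol barrier in electronic energy above the minimum at the reactant end of the path at ωB97M-V/def2-TZVP//B3LYP-D3(BJ)/def2-SVP in the gas phase. Beside it stands a 48.0 kcal/mol barrier in electronic energy above the minimum at the reactant end of the path at B3LYP-D3(BJ)/def2-SVP in the gas phase. The blind forecast of 36.0 kcal/mol for the barrier in electronic energy above the minimum at the reactant end of the path at B3LYP-D3(BJ)/def2-SVP in the gas phase lies 12.0 kcal/mol under the calculated value.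

For H8 and C2-O4 beyond the transition state, 96% into the stretch of the path in which the bonds change, the electronic energy at B3LYP-D3(BJ)/def2-SVP in the gas phase stands at 33.3 kcal/mol above the minimum at the reactant end of the path; H8-O3 is 1.00 Å long (bond order 0.72), H8-C8 is 1.76 Å long (0.09), C2-O4 is 2.21 Å long (0.08).

At 96% of that stretch the path is not yet at its end: the energy there lies 23.6 kcal/mol above the minimum at the product end of the path. The calculation gives a reaction energy of 9.7 kcal/mol in electronic energy between the minima at the two ends of the path at B3LYP-D3(BJ)/def2-SVP in the gas phase.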